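`CO[C:6]1=[C:9](C)[CH2:4][S:8](=O)(=O)[CH2:5]1>>CO[C:6]([C:9](C)=[CH2:4])=[CH2:5].O=[S:8]=O`

`COC(=O)C[C:6]1=[C:9](C)[CH2:4][S:8](=O)(=O)[CH2:5]1>>COC(=O)C[C:6]([C:9](C)=[CH2:4])=[CH2:5].O=[S:8]=O`

As drawn, from left to right, either reaction is a cheletropic loss of sulfur dioxide from a 3-sulfolene to a diene.

The methoxy member and the (methoxycarbonyl)methyl member share one skeleton: a five-membered ring of four carbon atoms and one sulfur atom. In this ring, S8 carries two oxygen atoms, each drawn with a double bond, and is linked to the methylene carbons C4 and C5. C4 is bonded to C9 and C5 to C6, and the ring's carbon-carbon double bond joins C6 and C9. C9 bears a methyl group in both members. The bonds C4-S8 and C5-S8 break. No bond forms between atoms that were unconnected. C9-C6 drops to a single bond, while C4-C9 and C6-C5 each rise to a double bond. The one group that is changed sits on C6, an atom directly bonded to C5, which loses its bond to S8. The methoxy member has a methoxy group there, attached through its oxygen atom. The (methoxycarbonyl)methyl member has a methylene carbon there, and that carbon bears the ester group. The products are sulfur dioxide, made up of S8 and its two oxygen atoms, and an open-chain diene with C4 and C5 as its methylene ends, which keeps the methyl group on C9 and the changed group on C6.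

Which barrier is the lower is said only for gaps over 1.0 kcal/mol; the level and the medium stay the same throughout: B3LYP-D3(BJ)/def2-SVP, in the gas phase; the zero of both barriers is the reactant at its lowest located minimum; each structure is optimised at B3LYP-D3(BJ)/def2-SVP, and the harmonic frequencies are computed on it at the same level; 298.15 K and 1 atm, ideal gas, are the conditions of the free energies. The methoxy member's barrier stands at 17.9 kcal/mol and the (methoxycarbonyl)methyl member's at 18.7 kcal/mol in electronic energy; the gap, 0.8 kcal/mol, is too close to call. The barriers in free energy are 16.2 kcal/mol for the methoxy member and 17.3 kcal/mol for the (methoxycarbonyl)methyl member: the methoxy member has the lower barrier, by 1.1 kcal/mol. With the change of the kind of energy the methoxy member's barrier moves by -1.7 kcal/mol and the (methoxycarbonyl)methyl member's by -1.4 kcal/mol; the gap, the (methoxycarbonyl)methyl member's barrier less the methoxy member's, goes from +0.8 kcal/mol to +1.1 kcal/mol: a move of 0.3 kcal/mol. Among 397 counted pairs that 293 reactions of the class form, by size, the median move is 2.5 kcal/mol for a barrier and 0.4 kcal/mol for a gap, and eight gaps of ten move by 1.2 kcal/mol or less; 225 of the pairs have a gap that is called in electronic energy: in free energy the order is kept in 179 of these, turned round in none and too close to call in 46; this pair is among those counted. Turning to a further pair of the class, the gap in electronic energy stands for the gap in free energy, give or take 1.2 kcal/mol in eight cases of ten; against a gap's 0.4 kcal/mol, a barrier's own median move is 2.5 kcal/mol: twice as much or more; what is counted is what the change of the kind of energy does to a pair's gap, not the error of the harmonic treatment. The gap of this pair moves by 0.3 kcal/mol, which lies within the 1.2 kcal/mol that covers eight cases of ten; the order of the two is too close to call in electronic energy and called in free energy, with the methoxy member the lower.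

How often such an estimate holds was counted on some computed cases of the class; for further cases it may hold less often.

Outside that comparison, on the same geometries, the more reliable ωB97M-V/def2-TZVP gives electronic barriers of 31.4 kcal/mol for the methoxy member and 33.3 kcal/mol for the (methoxycarbonyl)methyl member. By those values the methoxy member has the lower barrier.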